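The bonds to be made and broken are named by the atom labels of the reaction `NC(O)([C:7](O)=[O:5])[C:9](N)([OH:6])[CH3:2]>>NC(O)([C:7](O)([OH:5])[CH3:2])[C:9](N)=[O:6]`. A carbon-carbon bond forms, a hydrogen-oxygen bond forms, a carbon-carbon bond breaks, a hydrogen-oxygen bond breaks, a carbon-oxygen single bond becomes a double bond and a carbon-oxygen double bond becomes a single bond: this pattern the step shares with the other members of its class, steps that start from one molecule, all from two public data sets, all recomputed at one level. The class takes in which changing bonds share an atom and leaves out all else in a structure; in size the members go up to 10 non-hydrogen atoms.

The reactant is an open-chain carboxylic acid whose four-carbon backbone runs from C7 through one unlabelled carbon and C9 to C2. C7 is the carboxyl carbon: it has a double bond to O5 and a single bond to a hydroxyl group. The unlabelled carbon bears an amino group and a hydroxyl group and links C7 to C9. C9 has four substituents: the unlabelled carbon, an amino group, the hydroxyl oxygen O6 with its hydrogen H6, and C2, the carbon of a methyl group. Two bonds form: C7-C2, between the carboxyl carbon and the methyl carbon, and O5-H6, between the carbonyl oxygen and the hydroxyl hydrogen. Two bonds break: C2-C9, which parts the methyl carbon from C9, and O6-H6, which parts the hydrogen from O6. C9-O6 rises to a double bond and C7-O5 drops to a single bond. At the saddle point the reacting atoms C2, C7, O5, H6, O6 and C9 form a ring of six atoms. In the product, C7 bears the methyl group and two hydroxyl groups, one of them O5 with the former H6, and C9 is the carbonyl carbon of an amide group, with O6 as its new carbonyl oxygen.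

B3LYP-D3(BJ)/def2-SVP for energies, geometries and harmonic frequencies alike, an ideal gas at 298.15 K and 1 atm; in this class one molecule passes through the saddle point, and barriers count from the minimum at the reactant end of the path. To the electronic barrier are added the changes in zero-point energy and thermal enthalpy and the entropy term, which is minus the temperature times the change in entropy. This step has an electronic barrier of 55.1 kcal/mol; in free energy it stands at 51.5 kcal/mol: a correction of -3.6 kcal/mol. A lone molecule gives up neither its translation nor much of its rotation on the way up, so the entropy term stays small: -0.5 kcal/mol. Counted over 162 of the class's steps, the correction has a median of -2.6 kcal/mol; the middle four fifths reach from -4.0 kcal/mol to -1.5 kcal/mol; the step told here lies inside that range. Taking 2.6 kcal/mol off the electronic barrier of each of these steps gave the one in free energy to within 1.4 kcal/mol in at least four cases in five: the margin to keep. Applied here the rule yields 52.5 kcal/mol, the calculation 51.5 kcal/mol; that leaves 1.0 kcal/mol, which is inside the margin.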